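I begin with the groups on the drawing: `c1cc2c(cc1C(Nc1ccc(cc1)/C(=N/[H])N)=O)C[C@@H]([CH2:5])CC2.C(#N)[CH:6]=[CH2:9]>>c1(NC(=O)c2cc3c(cc2)CC[C@H]([CH2:5][CH2:9][CH:6]C#N)C3)ccc(/C(N)=N/[H])cc1`. In the substrate, C5 is a methylene carbon that carries the unpaired electron. It hangs on a ring carbon of the saturated ring. The amide link and the benzene rings sit further out, away from C5. In the acrylonitrile, C9 is the alkene end with two hydrogens. C6 is the other alkene carbon, and it bears the cyano group and one hydrogen.

What happens here is an addition of a carbon radical to an alkene that carries an acceptor group.

Now the bonds. I commit to the drawing: C5-C9 is the one new bond, and none breaks. C9-C6 becomes a single bond. In the product, the unpaired electron sits on C6, right beside the cyano group.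

Next, the transition state. How far apart are C5 and C9 there? How much has the alkene bond stretched? The computed structure shows C5-C9 measuring 2.35 Å at the saddle, beside C9-C6 measuring 1.35 Å at the transition state. I want the other two pictures for comparison. On the reactant side I note C9-C6 at 1.33 Å at the reactant end. On the product side I note a C9-C6 distance of 1.49 Å at the product end, and with it a C5-C9 distance of 1.56 Å at the product end.

Now the energies. Gas-phase free energy (low modes treated after Grimme, 298 K, 1 atm) is meant, counted from the partners' complex. The geometries and energies rest on a neural network potential, OrbMol v2.

How high is the climb? The computation gives a 7.1 kcal/mol barrier. And where does the step finish? I write down a -25.0 kcal/mol reaction energy, between the two end minima. A single arrangement and conformer of the partners was followed, and a lower one may exist. The potential was fitted to ωB97M-V/def2-TZVPD.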